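`c1coc([C@@:4]23[CH:3]=[CH:1][C@@H:11]([CH:8]=[CH:6]2)[CH2:5][CH2:7]3)c1>>c1coc(-[c:4]2[cH:3][cH:1][cH:11][cH:8][cH:6]2)c1.[CH2:5]=[CH2:7]`

`COC(OC)[C@:4]12[CH:3]=[CH:1][C@H:11]([CH:8]=[CH:6]1)[CH2:5][CH2:7]2>>COC(OC)[c:4]1[cH:3][cH:1][cH:11][cH:8][cH:6]1.[CH2:5]=[CH2:7]`

Each of the two reactions drawn here, read from left to right, is a retro-Diels-Alder loss of an alkene from a bicyclooctadiene to an arene.

Both reactions start from the same carbon skeleton, in which two bridgehead atoms, C4 and C11, are joined by three two-carbon bridges. Two of these bridges hold the double bonds C3-C1 and C8-C6. The third is the saturated unit C7-C5, with C7 bonded to C4 and C5 bonded to C11. C11 carries a hydrogen atom. In both the 2-furyl member and the dimethoxymethyl member, the bonds C4-C7 and C11-C5 break, and no bond forms between atoms that were unbonded. The C5-C7 bond rises to a double bond, and this unit leaves as ethene. The atoms C4, C3, C1, C11, C8 and C6 remain linked in their six-membered ring, which becomes a benzene ring. One group differs, and it stands directly on C4, an atom at which a bond breaks. In the 2-furyl member, C4 is bonded to the carbon next to the oxygen of a furan ring. In the dimethoxymethyl member, C4 is bonded to a carbon that carries two methoxy groups and one hydrogen. Each group stays on C4, so the arene product of each member is a benzene ring bearing that group.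

The zero of both barriers is the reactant at its lowest located minimum; electronic energy and the level B3LYP-D3(BJ)/def2-SVP apply to every barrier here; no structure is optimised anew in the solvent model: the geometries are the gas-phase ones; no lower barrier is named where the two lie within 1.0 kcal/mol.

In the gas phase the calculation gives 24.7 kcal/mol for the 2-furyl member and 28.1 kcal/mol for the dimethoxymethyl member, a gap of 3.4 kcal/mol with the 2-furyl member as the lower.

In a conductor-like polarizable continuum model of toluene, the 2-furyl member has a barrier of 24.6 kcal/mol and the dimethoxymethyl member one of 27.9 kcal/mol; the gap is 3.3 kcal/mol, and the lower barrier is the 2-furyl member's.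

From the gas phase to the conductor-like model of toluene the 2-furyl member's barrier moves by -0.1 kcal/mol and the dimethoxymethyl member's by -0.2 kcal/mol; the gap between the two, counted as the dimethoxymethyl member's barrier less the 2-furyl member's, changes from +3.4 kcal/mol to +3.3 kcal/mol, by 0.1 kcal/mol.

Among 130 counted pairs that 110 reactions of the class form, the median size of a barrier's move is 0.3 kcal/mol, that of a gap's move 0.2 kcal/mol; 0.5 kcal/mol or less is the move of eight gaps in ten; 61 of the pairs have a gap that is called in the gas phase: in the conductor-like model of toluene the order is kept in 59 of these, turned round in none and too close to call in 2; this pair is among those counted.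

As for a further pair of this class, the gap in the conductor-like model of toluene is usually found within 0.5 kcal/mol of the gap in the gas phase; a single barrier moves further, though by less than twice as much: 0.3 kcal/mol in the median against 0.2 kcal/mol; the 0.5 kcal/mol comes from the spread of the gaps' moves and says nothing of the error of the continuum model.

This pair's gap moves by 0.1 kcal/mol, within the allowance of 0.5 kcal/mol; the 2-furyl member has the lower barrier in the gas phase and in the conductor-like model of toluene alike: the order holds.

How often such an estimate holds was counted on some computed cases of the class; for further cases it may hold less often.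

B3LYP-D3(BJ)/def2-SVP puts the gas-phase barriers too low: on the same geometries ωB97M-V/def2-TZVP gives 32.6 kcal/mol for the 2-furyl member and 34.8 kcal/mol for the dimethoxymethyl member.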